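At the reactant end of the path the molecule stands as drawn, and that drawing is all there is to trust so far: `C[C:2]1=[C:5](c2cccc(C#N)c2)[C@@H:4]2CC[C@H:1]1[C:8]2=[O:3]`. C8 carries O3 as a carbonyl group, and C8 is bonded to C1 and to C4, the two bridgehead carbons. C2 and C5 share a carbon-carbon double bond; C2 bears the methyl group, and C5 bears the aryl ring with its cyano group. Two methylene carbons link C4 and C1 on the other side. The whole step as drawn is `C[C:2]1=[C:5](c2cccc(C#N)c2)[C@@H:4]2CC[C@H:1]1[C:8]2=[O:3]>>C[C:2]1=[CH:1]CC[CH:4]=[C:5]1c1cccc(C#N)c1.[C-:8]#[O+:3]`.

Read the two sides against each other, atom by atom. C4-C8 and C1-C8 break, two bonds in all, and C8 leaves with O3 as carbon monoxide. C4-C5 rises to a double bond, C2-C1 rises to a double bond, and C5-C2 drops to a single bond. C8-O3 is drawn double on the left and triple on the right. The carbon ring that remains carries the methyl group and the aryl ring on a diene.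

As drawn, from left to right, this step is a cheletropic loss of carbon monoxide from a cyclic ketone to a diene.

The drawing leaves open what the step costs and how the two breaking bonds stand at the top. A sceptic fixes the terms first and takes the numbers afterwards. Barriers are counted from the minimum at the reactant end of the path; unless something else is named they are given in electronic energy, in the gas phase, at B3LYP-D3(BJ)/def2-SVP. By bond order is meant the Wiberg bond order in the IAO basis.

Now take the path itself, and the bridge at C8. Where does the transition state lie? The transition state lies at 49% of the stretch of the path in which the bonds change. How long are C4-C8 and C1-C8 at that point, and what bond order is left in each? At 49% of the stretch of the path in which the bonds change the electronic energy at B3LYP-D3(BJ)/def2-SVP in the gas phase is 35.9 kcal/mol above the minimum at the reactant end of the path, with C4-C8 at 2.04 Å (bond order 0.43), C1-C8 at 2.17 Å (0.36). How much of their change have the two breaking bonds made there, on average? The two breaking bonds have made 57% of their change in bond order at the transition state, on average: by that measure (under 40% early, over 60% late) it is central; where it lies on the way, in per cent of the stretch, is another measure.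

How high is the barrier, and what does a second level give? The calculation has a barrier of 35.9 kcal/mol in electronic energy above the minimum at the reactant end of the path at B3LYP-D3(BJ)/def2-SVP in the gas phase. Beside it stands a barrier of 39.0 kcal/mol in electronic energy above the minimum at the reactant end of the path at ωB97M-V/def2-TZVP//B3LYP-D3(BJ)/def2-SVP in the gas phase.

Look on along the path, and keep to C8. How far does it stand from C4 and from C1 at the next point worth checking? At 98% of the stretch of the path in which the bonds change the electronic energy at B3LYP-D3(BJ)/def2-SVP in the gas phase is 20.7 kcal/mol above the minimum at the reactant end of the path, with C4-C8 at 2.60 Å (bond order 0.06), C1-C8 at 2.67 Å (0.05). At 98% of that stretch the path is not yet at its end: the energy there lies 11.2 kcal/mol above the minimum at the product end of the path. The step carries a reaction energy in electronic energy between the minima at the two ends of the path at B3LYP-D3(BJ)/def2-SVP in the gas phase that comes to 9.5 kcal/mol.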